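`Br[C:2]#[N+:5][O-:3].O=C1CCC[CH:1]=[C:4]1Cl`

Two bonds have to be made: C2-C1 forms between the carbon of the nitrile oxide and the ring carbon that bears a hydrogen, and O3-C4 forms between the oxide oxygen and the ring carbon that bears chlorine. In the drawn structures C2-N5 goes from triple to double, and C1-C4 drops to a single bond. The reacting atoms form a ring of five atoms at the transition state. For the bromo member the whole step is `Br[C:2]#[N+:5][O-:3].O=C1CCC[CH:1]=[C:4]1Cl>>O=C1CCC[C@H:1]2[C:2](Br)=[N:5][O:3][C@@:4]12Cl`.

What is changed? The partner `O=C1CCCC=C1Cl` stays as it is. The other partner is `[O-:3][N+:5]#[C:2]Br` in the bromo member and `N#C[C:2]#[N+:5][O-:3]` in the cyano member. The varied group stands on C2, an atom that itself gains a bond.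

Three things are open. What does the exchange do to the barrier? Which of the new bonds has come further in each member? Where does each step end?

The barrier is taken up at the start, and it needs a convention: unless something else is named, an energy here is an electronic energy at ωB97M-V/def2-TZVP on geometries from B3LYP-D3(BJ)/def2-SVP in the gas phase, and a barrier is counted from the separated molecules. With that fixed, going from the cyano member to the bromo member lowers the barrier in electronic energy above the separated molecules at ωB97M-V/def2-TZVP//B3LYP-D3(BJ)/def2-SVP in the gas phase by 1.4 kcal/mol, from 13.2 kcal/mol to 11.8 kcal/mol.

Now the transition states. The group stands on C2. The bond to ask about next is C2-C1, set against its partner O3-C4. A word on the scale: bond orders are Wiberg bond orders in the IAO basis, at B3LYP-D3(BJ)/def2-SVP. By this scale, C2-C1 is further along than O3-C4 at the transition state of the bromo member. Turning to the other nitrile oxide, at the transition state of the cyano member, O3-C4 is less advanced than C2-C1.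

How long are the forming bonds, and how evenly do they change? In the optimised structures, the two members are about the same in the C2-C1 distance, the O3-C4 distance, the mean share of their change in bond order that the two forming bonds have made and the synchronicity, all at the transition state. Where along the path do the saddle points lie? According to the bond orders, the transition state is early in both members.

Where does the step end? Both products hold the new five-membered ring fused to the six-membered ketone ring, with the varied group still on C2. For the two ends, the reaction energy in electronic energy between the separate, relaxed molecules of the two sides at ωB97M-V/def2-TZVP//B3LYP-D3(BJ)/def2-SVP in the gas phase for the cyano member, -47.2 kcal/mol, is higher than that for the bromo member, -53.8 kcal/mol.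

What remains is the barrier at the level of the geometries themselves. There, the barrier in electronic energy above the separated molecules at B3LYP-D3(BJ)/def2-SVP in the gas phase for the bromo member, 6.1 kcal/mol, is lower than that for the cyano member, 9.0 kcal/mol.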